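Look at what is drawn: `S(c1ccccc1C(OC)=O)[C@H]1[C@@H]([C@H]([C@@H](O)[C@@H](CO)O1)OC[C:1]#[CH:8])O.c1c(ccc(c1)C[N:3]=[N+:2]=[N-:5])F>>[C@@H]1([C@H](O)[C@H]([C@H]([C@H](O1)CO)O)OC[c:1]1[cH:8][n:5][n:2][n:3]1Cc1ccc(cc1)F)Sc1c(C(OC)=O)cccc1`. On the left stand two molecules. The substrate has a six-membered ring of five carbons and one oxygen, and through an ether oxygen that ring carries a three-carbon chain ending in a terminal alkyne. Its inner alkyne carbon is C1, and its terminal carbon, the one with the hydrogen, is C8. The fluorobenzyl azide has N3 on the benzylic carbon, N2 in the middle and N5 at the terminus. On the right the two molecules are one, and the product holds a five-membered triazole ring. C8-N5 and C1-N3 are the new bonds. The reaction is a cycloaddition of an azide to a terminal alkyne that gives the 1,5-triazole.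

What can the drawing not say? It cannot say how high the barrier is, or how long those two new bonds are at the saddle point. Those are the things to be established.

The forecaster was shown the drawings, the bonds that change, the method and what was asked, and no number. The forecaster reasoned that neither partner was strongly activated. The barrier should resemble that of a simple alkyl azide with a simple alkyne. The forecaster argued that bending both partners out of linearity would carry the cost. The forecaster thought that some contact between the partners would be lost at the transition state, and that this would raise the barrier. The bond to the terminal azide nitrogen was expected to be the more advanced one, because that nitrogen should be unhindered and should carry the larger orbital coefficient. C1-N3 should be noticeably longer than C8-N5, since that contact would bring two substituted centres together.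

How high is the step, then, and on what footing is that height given?

A neural network potential named OrbMol v2 gave coordinates and energies. The potential approximates ωB97M-V with def2-TZVPD. Energies and geometries both include a correction from a small network taught on related steps at the potential's target DFT level. As for the energies, the measure is gas-phase electronic energy, from the complex of the two partners. The computation yields a barrier that comes to 21.9 kcal/mol. The blind guess of 24.5 kcal/mol for the barrier came out 2.6 kcal/mol too high. The whole step comes with a -72.4 kcal/mol reaction energy between the two end minima. The start is one located arrangement of the partners, in one conformer, which need not be the lowest.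

What does the transition state look like? Bond orders come next, and GFN2-xTB gave both the charges and the Wiberg bond orders. The new bonds show a C8-N5 bond order of 0.29 in the transition structure and a C1-N3 bond order of 0.24. The bonds that the partners bring show a C8-C1 bond order of 2.59, an N3-N2 bond order of 1.49 and an N2-N5 bond order of 2.04.

Distances need a yardstick. The product supplies one, with C8-N5 measuring 1.36 Å at the path's product end and C1-N3 measuring 1.35 Å at the product end of the path. What are the two distances at the transition state itself? The optimised structure has C8-N5 at 2.11 Å in the transition structure. The forecast of 1.99 Å for C8-N5 ended up 0.12 Å too short. And the other new bond? The calculation puts it at C1-N3 measuring 2.15 Å at the saddle. The guess of 2.26 Å for C1-N3 was 0.11 Å too long.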